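Let us stand at the reactant end of the path, where every bond is as drawn, and read the structures slowly. The reaction on the board is `COc1cc[nH:8]c(=[S:4])c1.[OH2:1]>>COc1cc[n:8]c([SH:4])c1.[OH2:1]`. The ring has six atoms. N8 carries H8, the ring carbon next to N8 is double-bonded to S4, and a methoxy group stands on the ring carbon across from N8. Beside the ring we have one water molecule, with O1 holding H1.

On the right of the arrow, S4 carries the former H1, N8 has lost H8, and O1 holds the former H8. Four bonds change, then: H8-O1 and S4-H1 form, H8-N8 and O1-H1 break. So the water molecule takes up one hydrogen and gives up another. The step drawn here, read from left to right, is a tautomerisation by a 1,3-proton shift over one relay molecule.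

To follow the path, we need our terms on the board. The level is B3LYP-D3(BJ)/ma-def2-SVP (with p functions on hydrogen) in a conductor-like polarizable continuum model of water and the energies are given in electronic energy, unless something else is named; a barrier is counted from the complex of the two partners; the geometries were optimised in that medium too. The bond orders are of Wiberg's kind, in the IAO basis.

We watch the hydrogens H8 and H1, the first with N8 and O1, the second with O1 and S4. In the calculation, 25% of the way along the stretch of the path in which the bonds change the electronic energy at B3LYP-D3(BJ)/ma-def2-SVP (with p functions on hydrogen) in a conductor-like polarizable continuum model of water lies 4.9 kcal/mol above the complex of the two partners; H8-O1 measures 1.57 Å (bond order 0.16), S4-H1 measures 1.94 Å (0.20), H8-N8 measures 1.05 Å (0.73), O1-H1 measures 1.00 Å (0.69).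

Now we move on to the top of the path. Where does the transition state lie on the stretch? 51% of the stretch of the path in which the bonds change lies before the transition state. How far have the four bonds come at the transition state? The four forming and breaking bonds have made 62% of their change in bond order at the transition state, on average: by that measure (under 40% early, over 60% late) it is late; where it lies on the way, in per cent of the stretch, is another measure. And which of the two new bonds has come further there, H8-O1 or S4-H1? At the transition state, S4-H1 is less advanced than H8-O1.

How high is this top? The calculation gives a barrier in electronic energy above the complex of the two partners at B3LYP-D3(BJ)/ma-def2-SVP (with p functions on hydrogen) in a conductor-like polarizable continuum model of water that comes to 19.1 kcal/mol. Right beside it belongs a barrier in electronic energy above the complex of the two partners at ωB97M-V/def2-TZVP//B3LYP-D3(BJ)/ma-def2-SVP (with p functions on hydrogen) in a conductor-like polarizable continuum model of water that comes to 20.2 kcal/mol.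

We go on down the far side and look again at H1 between O1 and S4, and at H8 between N8 and O1. Then, in the calculation, 97% of the way along the stretch of the path in which the bonds change the electronic energy at B3LYP-D3(BJ)/ma-def2-SVP (with p functions on hydrogen) in a conductor-like polarizable continuum model of water lies 12.3 kcal/mol above the complex of the two partners; H8-O1 measures 1.00 Å (bond order 0.71), S4-H1 measures 1.37 Å (0.88), H8-N8 measures 1.72 Å (0.17), O1-H1 measures 1.84 Å (0.09). For the step as drawn, we write down a reaction energy of 11.1 kcal/mol in electronic energy between the minima at the two ends of the path at B3LYP-D3(BJ)/ma-def2-SVP (with p functions on hydrogen) in a conductor-like polarizable continuum model of water.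

Do H8-O1 and H8-N8 change one after the other, or in one movement? Along the path H8-O1 and H8-N8 change together.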